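Which bonds have to be made and broken in `CO[C:3](=[CH2:7])[CH-:5][N+:1](C)=[CH2:4]>>CO[C:3]1=[CH:5][N:1](C)[CH2:4][CH2:7]1`? The step drawn here, read from left to right, is a 1,5-electrocyclisation of a C-vinyl azomethine ylide. C4-C7 has to be made, and it joins two methylene ends. N1-C4 drops to a single bond, C3-C7 drops to a single bond, and C5-C3 rises to a double bond. No bond is lost outright. The reactant `[CH2:7]=[C:3]([CH-:5][N+:1](=[CH2:4])C)OC` is open-chain and carries two formal charges, plus on N1 and minus on C5. N1 bears a methyl group, a double bond to C4 and a single bond to C5. C5 bears one hydrogen and a single bond to C3. C3 bears a methoxy group and a double bond to C7. The product `CO[C:3]1=[CH:5][N:1](C)[CH2:4][CH2:7]1` is a neutral five-membered ring with one nitrogen. Its ring runs from N1 through C4, C7 and C3 to C5 and back to N1. In it, N1 is an amine nitrogen bonded to three carbons, and C4 and C7 are both methylene groups.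

Both levels are run on one set of geometries, from B3LYP-D3(BJ)/def2-SVP; by reaction energy is meant the difference between the reactant and the product, each at its lowest located minimum; all energies are electronic energies in the gas phase. This step's reaction energy reads -39.0 kcal/mol at M06-2X/def2-TZVP and -42.6 kcal/mol at ωB97M-V/def2-TZVP; the shift is -3.6 kcal/mol. Over 124 counted steps of this class, the shift has its median at -3.5 kcal/mol; -4.4 kcal/mol to -2.1 kcal/mol holds eight of ten; this step, one of those counted, lies inside that span. On a further step of the class, the estimate of the reaction energy at ωB97M-V/def2-TZVP is the value at M06-2X/def2-TZVP less 3.5 kcal/mol, give or take 1.4 kcal/mol (how far the span above reaches from its median); what the margin covers is the shift's spread among the counted steps, not the error of either level. For this step the rule yields -39.0 kcal/mol less 3.5 kcal/mol, that is -42.5 kcal/mol; at ωB97M-V/def2-TZVP the calculation gives -42.6 kcal/mol, a gap of 0.1 kcal/mol, inside the margin.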